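`CC(=O)/[CH:3]=[CH:7]/[CH2:2][O:1][C:8](C)=[CH2:5]`

The acetyl group sits on C3, directly on one end of the double bond between C3 and C7, and that double bond is drawn trans. C3 and C7 each carry one hydrogen. C7 is joined to the methylene carbon C2, and C2 is joined to the ether oxygen O1. The other neighbour of the oxygen is C8, which carries a methyl group and a double bond to the methylene end C5. The reactant `[CH2:5]=[C:8](C)[O:1][CH2:2]/[CH:7]=[CH:3]/C(C)=O` is therefore an ether with two unsaturated arms: an enone chain attached through C2, and a three-carbon arm attached directly through its alkene carbon C8.

The six atoms O1, C2, C7, C3, C5 and C8 make up the reacting ring, and the saddle point has a boat shape. The whole change is `CC(=O)/[CH:3]=[CH:7]/[CH2:2][O:1][C:8](C)=[CH2:5]>>CC(=O)[C@H:3]([CH2:5][C:8](C)=[O:1])[CH:7]=[CH2:2]`. C5-C3 forms as a new carbon-carbon bond, and O1-C2 breaks. In the same step, C8-O1 rises to a double bond, C2-C7 rises to a double bond, C5-C8 drops to a single bond and C7-C3 drops to a single bond.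

The product `[CH2:2]=[CH:7][C@@H:3]([CH2:5][C:8](C)=[O:1])C(C)=O` has no ether link left. O1 is now a ketone oxygen on C8, and the methyl group stays on C8, so this end of the molecule is a methyl ketone. C5 is now a methylene link between C8 and C3. The acetyl group stays on C3, which now bears four different groups: a hydrogen, the acetyl group, the chain through C5 and a vinyl group. That vinyl group is made of C7 and C2, with C2 as its methylene end. C3 is a stereocentre in the product, drawn with one configuration, and the two ketone groups are separated by C3 and C5.

42 reactions that we have computed ourselves make up a card of this reaction's class: each, as drawn, a Claisen-type [3,3]-sigmatropic rearrangement of an allyl vinyl or allyl aryl ether, sulfide or amine, each with a path that joins its two ends; all of them are computed here along the path that passes through a boat-shaped saddle point, start from a 2,6-disubstituted allyl vinyl ether, and vary in the (E) group on the end carbon of the allyl part, with a methyl group on the oxygen-bearing vinyl carbon. Energies are electronic energies at ωB97M-V/def2-TZVP//B3LYP-D3(BJ)/def2-SVP in the gas phase; a barrier counts from the minimum at the reactant end of the path. Eight of ten barriers of the card lie between 33.7 kcal/mol and 35.5 kcal/mol; the median is 34.9 kcal/mol. How far such an estimate carries, the members show: left out in turn and given the median of the others, they are missed by 0.5 kcal/mol on the mean; for 98% of them the estimate lies within two kcal/mol. Left out in its turn, this reaction is given 34.9 kcal/mol. The calculation gives a barrier of 35.0 kcal/mol. That lies inside the span of the card's middle eight tenths. The estimate is 0.1 kcal/mol too low; this miss is smaller than the card's mean error, 0.5 kcal/mol. At the saddle point, C5-C3: between 2.38 Å and 2.45 Å in eight of ten of the card's reactions, 2.42 Å by the card's estimate, 2.45 Å in the calculation; O1-C2: between 1.93 Å and 2.02 Å in eight of ten of the card's reactions, 1.97 Å by the card's estimate, 1.96 Å in the calculation. By how far its bonds have changed, this is a central transition state.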